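In the reaction as drawn, `Br[C:4]#[N+:3][O-:6].C[C:9](c1ccccc1Cl)=[CH2:1]>>C[C@:9]1(c2ccccc2Cl)[C:4](Br)=[N:3][O:6][CH2:1]1`, a bromine sits on C4, the carbon end of the unit made up of C4, N3 and O6. On the alkene, C9 carries a methyl group and an ortho-chlorinated phenyl ring, and C1 is a methylene end. The new bonds are C4-C9 and O6-C1, C4-N3 goes from a triple to a double bond, and C9-C1 drops to a single bond. The product holds a five-membered ring in which C9 is a quaternary centre next to the bromine-bearing carbon.

The step drawn here, read from left to right, is a 1,3-dipolar cycloaddition of a nitrile oxide to an alkene.

The forecaster reasoned that this regiochemistry would be the less natural one. The forecaster argued that C4 must approach C9, which would become a quaternary centre beside the bromine. The forecaster thought the ortho chlorine would twist the aryl ring near the forming bond. The forecaster reasoned that the bromine would lower the frontier orbitals of the dipole. The forecaster concluded that the bromine would leave the cost of that approach in place. For the reaction energy, the forecaster reasoned that trading two pi bonds for two sigma bonds would make the step strongly downhill. The forecaster expected the new quaternary centre and the lost conjugation of the aryl ring to trim that release slightly.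

For the energies from here on, unless the sentence names something else, read every energy as electronic energy at ωB97M-V/def2-TZVP on geometries from B3LYP-D3(BJ)/def2-SVP in the gas phase and every barrier as measured from the separated molecules. The calculation finds a barrier of 12.3 kcal/mol above the separated molecules, in electronic energy at ωB97M-V/def2-TZVP//B3LYP-D3(BJ)/def2-SVP in the gas phase. The blind forecast of 17.0 kcal/mol for the barrier in electronic energy above the separated molecules at ωB97M-V/def2-TZVP//B3LYP-D3(BJ)/def2-SVP in the gas phase turned out 4.7 kcal/mol too high.

The bare electronic energy is one way of quoting this saddle point. Zero-point energy brings a barrier of 13.4 kcal/mol above the separated molecules, in electronic energy with zero-point energy at ωB97M-V/def2-TZVP//B3LYP-D3(BJ)/def2-SVP in the gas phase. Enthalpy brings a barrier of 12.4 kcal/mol above the separated molecules, in enthalpy at ωB97M-V/def2-TZVP//B3LYP-D3(BJ)/def2-SVP in the gas phase. Free energy brings a barrier of 26.5 kcal/mol above the separated molecules, in free energy (harmonic, 1 atm) at ωB97M-V/def2-TZVP//B3LYP-D3(BJ)/def2-SVP in the gas phase.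

The treatment of low modes after Grimme gives each vibration an entropy between that of a harmonic oscillator and that of a free rotor, closer to the rotor the softer the vibration, while zero-point energy and enthalpy stay harmonic. That treatment yields a barrier of 26.6 kcal/mol above the separated molecules, in free energy (low modes after Grimme, 1 atm) at ωB97M-V/def2-TZVP//B3LYP-D3(BJ)/def2-SVP in the gas phase. The other standard state yields a barrier of 24.6 kcal/mol above the separated molecules, in free energy (harmonic, 1 M) at ωB97M-V/def2-TZVP//B3LYP-D3(BJ)/def2-SVP in the gas phase. Combined with the low modes after Grimme, it yields a barrier of 24.7 kcal/mol above the separated molecules, in free energy (low modes after Grimme, 1 M) at ωB97M-V/def2-TZVP//B3LYP-D3(BJ)/def2-SVP in the gas phase.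

The same geometries also serve for a comparison of levels. The barrier in electronic energy above the separated molecules in the gas phase, always with the saddle point and the minima on both sides as optimised at B3LYP-D3(BJ)/def2-SVP, comes to 6.5 kcal/mol at B3LYP-D3(BJ)/def2-SVP, 15.4 kcal/mol at B3LYP/6-31G(d), 15.2 kcal/mol at M06-2X/def2-TZVP, 15.8 kcal/mol at ωB97X-D/def2-TZVP and 12.3 kcal/mol at ωB97M-V/def2-TZVP.

The level of the geometries then becomes the reference. Set against B3LYP-D3(BJ)/def2-SVP, B3LYP/6-31G(d)//B3LYP-D3(BJ)/def2-SVP raises the barrier, counted from the separated molecules, by 8.9 kcal/mol; both barriers are in electronic energy in the gas phase. In the same comparison, set against B3LYP-D3(BJ)/def2-SVP, M06-2X/def2-TZVP//B3LYP-D3(BJ)/def2-SVP raises the barrier, counted from the separated molecules, by 8.7 kcal/mol; both barriers are in electronic energy in the gas phase. Finally, set against B3LYP-D3(BJ)/def2-SVP, ωB97X-D/def2-TZVP//B3LYP-D3(BJ)/def2-SVP raises the barrier, counted from the separated molecules, by 9.3 kcal/mol; both barriers are in electronic energy in the gas phase.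

Continuum models of solvent come last. For acetonitrile, at B3LYP-D3(BJ)/def2-SVP, in electronic energy, a conductor-like polarizable continuum model of acetonitrile in place of the gas phase raises the barrier, counted from the separated molecules, by 1.5 kcal/mol; at B3LYP-D3(BJ)/def2-SVP, in electronic energy, the SMD (solvation model based on density) continuum model of acetonitrile in place of the gas phase moves the barrier, counted from the separated molecules, by 0.4 kcal/mol: the two values count as about the same. For toluene, at B3LYP-D3(BJ)/def2-SVP, in electronic energy, a conductor-like polarizable continuum model of toluene in place of the gas phase moves the barrier, counted from the separated molecules, by 0.8 kcal/mol: the two values count as about the same; at B3LYP-D3(BJ)/def2-SVP, in electronic energy, the SMD (solvation model based on density) continuum model of toluene in place of the gas phase moves the barrier, counted from the separated molecules, by 0.8 kcal/mol: the two values count as about the same.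

The step leads to the ring of `C[C@@]1(c2ccccc2Cl)CON=C1Br`. The step has a reaction energy that comes to -40.8 kcal/mol between the minima at the two ends of the path, in electronic energy at B3LYP-D3(BJ)/def2-SVP in the gas phase. The path has a reaction energy that comes to -50.0 kcal/mol between the minima at the two ends of the path, in electronic energy at ωB97M-V/def2-TZVP//B3LYP-D3(BJ)/def2-SVP in the gas phase. The molecules have a reaction energy that comes to -53.8 kcal/mol between the separate, relaxed molecules of the two sides, in electronic energy at ωB97M-V/def2-TZVP//B3LYP-D3(BJ)/def2-SVP in the gas phase. On the reaction energy, the blind forecast of -43.0 kcal/mol for the reaction energy in electronic energy between the separate, relaxed molecules of the two sides at ωB97M-V/def2-TZVP//B3LYP-D3(BJ)/def2-SVP in the gas phase turned out 10.8 kcal/mol too high.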